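Of bonds to be made and broken, the reaction `CC[n:2]1[n:1][c:3](C2CCC2)[o:8][c:6]1=O>>CC[N-:2][N+:1]#[C:3]C1CCC1.O=[C:6]=[O:8]` asks for two breaks: C3-O8 and N2-C6. The step drawn here, read from left to right, is a loss of carbon dioxide from a 1,3,4-oxadiazol-2(3H)-one to a nitrile imine.

What does the reactant hold? It is a single five-membered ring, with the atoms N1, N2, C6, O8 and C3 in that order around it. Both bonds that break belong to this ring. The ring also carries a carbonyl oxygen outside it, on C6.

What sits at the reacting atoms? N2 bears an ethyl group and C3 bears a cyclobutyl group. N1 and O8 carry no substituent.

What is new in the products? The ring is gone, and two separate molecules stand in its place. C6-O8 rises to a double bond, and C6 now bears two doubly bonded oxygens in `O=C=O`. C3-N1 rises to a triple bond in the open chain of `CC[N-:2][N+:1]#[C:3]C1CCC1`. N1 there has a positive formal charge and N2 a negative one.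

Gas phase, electronic energies, barriers from the reactant at its lowest located minimum; the geometries come from B3LYP-D3(BJ)/def2-SVP. 52.4 kcal/mol at B3LYP/def2-SVP, 51.9 kcal/mol at B3LYP-D3(BJ)/def2-SVP: this step's barrier moves by -0.5 kcal/mol between the two. Of its class 92 steps are computed alike: for them that move has a median of +0.1 kcal/mol, and eight of ten lie between -0.2 kcal/mol and +0.2 kcal/mol: this step lies under the lower end of that span. In the median the class hardly moves, by +0.1 kcal/mol: what matters is the allowance; what carries over to a next step computed alike is the barrier at B3LYP/def2-SVP plus the class's median, with an allowance of 0.3 kcal/mol, as an estimate of the barrier at B3LYP-D3(BJ)/def2-SVP: of the steps counted, eight of ten or more bear that out. Two distances for this step: 0.5 kcal/mol between its barriers at B3LYP/def2-SVP and at B3LYP-D3(BJ)/def2-SVP as they stand, 0.6 kcal/mol once the median is added (52.5 kcal/mol): the latter is outside the allowance; here the barrier at B3LYP/def2-SVP taken as it is lies nearer than the sum. None of the 92 steps counted is this step.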